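The forecaster could see two drawings, the list of bonds that change, and the method to be used. It could see no energy, no distance and no bond order. The starting material is `C[c:3]1[n:9][cH:8][n:2](N)[n:7]1`, a five-membered ring with a methyl group on C3, a hydrogen on C8 and an amino group on N2. The product is `[CH-:8]=[N+:9]=[C:3](C)/[N:7]=[N:2]/N`, an open chain. Only one bond of the ring is cut, N2-C8, and nothing new is joined in return. In the drawn product C8 carries a formal negative charge and N9 a formal positive one, while N7 and N2 are linked by a double bond that still bears the amino group.

From these drawings the forecaster reasoned that the ring would have to give up the stabilisation of its cyclic electron system. It expected a charge-separated open chain of high energy in exchange. The forecaster thought that the methyl group would help only slightly. It reasoned that the amino group, through its lone pair, would support the new double bond between the nitrogens and would weaken the bond to be cut. The hydrogen on C8 was thought to offer nothing to the negative end, so the product should stay high in energy. The forecaster concluded that the transition state would therefore look like the product, and that the breaking bond should be stretched a good way before the other bonds could pay anything back. For a ring bond cut with no new bond made alongside, the forecaster expected a high barrier, and it judged that the two substituents would give small relief.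

Now to the optimised structures, beginning with the bond that is cut. The ring starts with an N2-C8 distance of 1.35 Å at the reactant end of the path. The saddle point has an N2-C8 distance of 2.56 Å at the transition state, and the forecast of 2.05 Å for N2-C8 was 0.51 Å too short. It is a true saddle point with a single imaginary frequency of 158i cm-1.

How much bonding is left there? A word on definitions: bond orders are Wiberg bond orders in the IAO basis and charges are IAO charges, at B3LYP-D3(BJ)/def2-SVP. The calculation finds N2-C8 with a bond order of 0.20 at the transition state, and N2-C8 stands at 90% of its change in bond order. Around the five reacting atoms it shows C8-N9 with a bond order of 1.95, C3-N7 with a bond order of 1.16 and N2-N7 with a bond order of 1.61. As for the course of the path, along the path the bonds change in one stage. On where the saddle point lies: the blind forecast that the transition state would be late holds: the saddle point is late.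

Then the energies, for which the level is ωB97M-V/def2-TZVP//B3LYP-D3(BJ)/def2-SVP in the gas phase and the energies are given in electronic energy, unless something else is named; a barrier is counted from the minimum at the reactant end of the path. The open chain comes with a 72.9 kcal/mol reaction energy in electronic energy between the minima at the two ends of the path at ωB97M-V/def2-TZVP//B3LYP-D3(BJ)/def2-SVP in the gas phase. The climb comes out as a barrier of 74.5 kcal/mol in electronic energy above the minimum at the reactant end of the path at ωB97M-V/def2-TZVP//B3LYP-D3(BJ)/def2-SVP in the gas phase. The blind forecast of 58.0 kcal/mol for the barrier in electronic energy above the minimum at the reactant end of the path at ωB97M-V/def2-TZVP//B3LYP-D3(BJ)/def2-SVP in the gas phase was 16.5 kcal/mol too low.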